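`c1ccc(O[C@H:2]([CH2:4][CH:8]=[CH2:1])[CH:5]=[CH2:3])cc1>>c1ccc(O/[CH:2]=[CH:5]/[CH2:3][CH2:1][CH:8]=[CH2:4])cc1`

`O=[N+]([O-])[C@H:2]([CH2:4][CH:8]=[CH2:1])[CH:5]=[CH2:3]>>O=[N+]([O-])/[CH:2]=[CH:5]/[CH2:3][CH2:1][CH:8]=[CH2:4]`

The two reactions shown share their class: either one, taken from left to right as drawn, is a Cope rearrangement.

One group is swapped between the two structures: the phenoxy member has a phenoxy group on C2, bound through oxygen, and the nitro member has a nitro group there, bound through nitrogen. On the left-hand side of each reaction stands an open chain of six carbons, running C1, C8, C4, C2, C5, C3, with double bonds at its ends, C1-C8 and C5-C3. C2 is a stereocentre inside this chain, holding the group, one hydrogen, C4 and C5. On the right-hand side the six carbons run in a new order: C4, C8, C1, C3, C5, C2. That side has a new single bond, C1-C3, and the C4-C2 bond is gone. C8-C4 and C2-C5 are double bonds on the right-hand side, while C1-C8 and C5-C3 are single bonds there. C2 is now an alkene carbon at the end of the chain, with one hydrogen and the group. The group therefore sits directly on an atom whose bonds change, on both sides of each reaction.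

Reaction energies are ranked with their signs, the more negative being the lower, and not ranked at 1.0 kcal/mol or less apart; the reaction energies compared are electronic ones, for the gas phase; structures are not part of the comparison: reactants and products are those optimised at B3LYP-D3(BJ)/def2-SVP for both levels; one definition serves both members: right-hand side less left-hand side, taken between the reactant and the product, each at its lowest located minimum.

The phenoxy member has a reaction energy of -1.5 kcal/mol at M06-2X/def2-TZVP, the nitro member one of 0.6 kcal/mol; the phenoxy member's reaction energy is the lower of the two, by 2.1 kcal/mol.

The reaction energies at ωB97M-V/def2-TZVP are -1.2 kcal/mol (the phenoxy member) and 0.8 kcal/mol (the nitro member): the phenoxy member is lower in reaction energy by 2.0 kcal/mol.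

Subtracting the phenoxy member's reaction energy from the nitro member's gives the energy of a formal exchange: the nitro member's reaction forwards, the phenoxy member's backwards.

Between M06-2X/def2-TZVP and ωB97M-V/def2-TZVP the shifts in reaction energy are +0.3 kcal/mol for the phenoxy member, +0.2 kcal/mol for the nitro member; the difference between the two changes by 0.1 kcal/mol, from +2.1 kcal/mol to +2.0 kcal/mol.

In this class, where 247 pairs of 191 reactions are counted, by size, reaction energies shift by 0.4 kcal/mol in the median and differences change by 0.4 kcal/mol; eight in ten differences change by no more than 0.7 kcal/mol; of 178 pairs with a lower member at M06-2X/def2-TZVP, that member is still the lower at ωB97M-V/def2-TZVP in 159, the other one in none, and the call is too close in 19; that count includes this pair.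

Given a further pair from this class, no correction is applied: the difference at M06-2X/def2-TZVP is taken over at ωB97M-V/def2-TZVP, and eight times out of ten that misses by 0.7 kcal/mol or less; in 159 of the 178 ranked pairs the lower member stays the same; single reaction energies are shifted no more than differences in this class: 0.4 kcal/mol against 0.4 kcal/mol in the median; whether either level is right in itself, these counts do not say.

For this pair the rule is off by 0.1 kcal/mol, a miss within the 0.7 kcal/mol that covers eight pairs in ten; at M06-2X/def2-TZVP as at ωB97M-V/def2-TZVP, the lower reaction energy belongs to the phenoxy member.

How often such an estimate holds was counted on some computed cases of the class; for further cases it may hold less often.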